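`CC(=O)[N-:5][N+:6](C)=[CH2:3].C/[CH:8]=[CH:4]/[N+](=O)[O-]>>CC(=O)[N:5]1[N:6](C)[CH2:3][C@H:4]([N+](=O)[O-])[C@H:8]1C`

`CC(=O)[N-:5][N+:6](C)=[CH2:3].C/[CH:8]=[CH:4]/C=O>>CC(=O)[N:5]1[N:6](C)[CH2:3][C@@H:4](C=O)[C@@H:8]1C`

One class holds both reactions shown: taken from left to right as drawn, either one is a 1,3-dipolar cycloaddition of an azomethine imine to an alkene.

Same in both: the left-hand side holds the azomethine imine. Its methylene end C3 is double-bonded to N6, which carries a methyl group and the formal plus charge. N6 is joined to N5, which carries an acetyl group and the formal minus charge. The partner in both is an alkene, C4 double-bonded to C8, with a methyl group on C8.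

The right-hand side of each reaction is a single molecule with a five-membered ring of two nitrogens and three carbons. Going round it: N5, N6, C3, C4, C8, then back to N5.

What is new on the right: C3-C4 forms and N5-C8 forms. C3-N6 drops to a single bond, and C4-C8 drops to a single bond. The formal charges on N5 and N6 are gone.

The one changed group: the nitro member has a nitro group on C4, and the formyl member has a formyl group on C4. On the left, that group is attached to an alkene carbon. On the right, it is attached to a ring carbon bonded to both C3 and C8. On both sides, then, it stands directly on C4, an atom whose bonds change, and next to C8, another such atom.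

A difference of 1.0 kcal/mol or less is too close to call; above that, the lower reaction energy is the more negative or less positive one; the same structures, those optimised at B3LYP-D3(BJ)/def2-SVP, are used at both levels; either member's reaction energy is a difference between the separate, relaxed molecules of the two sides: right-hand side less left-hand side; gas phase and electronic energy are common to the four reaction energies.

At B3LYP-D3(BJ)/def2-SVP the reaction energy of the nitro member is -46.8 kcal/mol and that of the formyl member -42.8 kcal/mol; the nitro member's reaction energy is the lower of the two, by 4.0 kcal/mol.

At B3LYP-D3(BJ)/def2-TZVP the nitro member shows a reaction energy of -38.0 kcal/mol, the formyl member one of -34.7 kcal/mol; the two differ by 3.3 kcal/mol, with the nitro member the lower.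

The formyl member's reaction energy less the nitro member's equals the energy of an exchange on paper, in which the formyl member's reaction runs forwards and the nitro member's backwards.

From B3LYP-D3(BJ)/def2-SVP to B3LYP-D3(BJ)/def2-TZVP, +8.8 kcal/mol is the shift of the nitro member's reaction energy and +8.1 kcal/mol that of the formyl member's; the difference reads +4.0 kcal/mol at B3LYP-D3(BJ)/def2-SVP and +3.3 kcal/mol at B3LYP-D3(BJ)/def2-TZVP and so changes by 0.7 kcal/mol.

Within the class (113 counted pairs from 146 reactions), a reaction energy shifts by 8.8 kcal/mol in the median, a difference by 0.5 kcal/mol (sizes only); eight in ten differences change by 0.9 kcal/mol at most; a lower member can be named at B3LYP-D3(BJ)/def2-SVP in 82 pairs: at B3LYP-D3(BJ)/def2-TZVP the same member is lower in 74, the other in none, and the call is too close in 8; this pair is part of that count.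

If a further pair from the class is to be judged, the difference at B3LYP-D3(BJ)/def2-SVP is kept as the estimate at B3LYP-D3(BJ)/def2-TZVP, with 0.9 kcal/mol either way covering eight cases out of ten; of the 82 ranked pairs the ranking survives in 74; for a single reaction energy the median shift is 8.8 kcal/mol, two times the difference's 0.5 kcal/mol or more; whether either level is right in itself, these counts do not say.

This pair's own difference changes by 0.7 kcal/mol between the two settings, within the rule's 0.9 kcal/mol; the ranking is the same both times: the nitro member lies lower at B3LYP-D3(BJ)/def2-SVP and at B3LYP-D3(BJ)/def2-TZVP.

How often such an estimate holds was counted on some computed cases of the class; for further cases it may hold less often.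

B3LYP-D3(BJ)/def2-TZVP puts the reaction energies too high: on the same geometries ωB97M-V/def2-TZVP gives -48.9 kcal/mol for the nitro member and -45.9 kcal/mol for the formyl member.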